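`C[CH:5]=[C:1]=O.O=[C:2]=[CH:6]Cl`

Notes to self, ketene pair. The methyl group sits on C5 and the chlorine on C6; C5 is doubly bonded to C1, C6 is doubly bonded to C2, and C1 and C2 are the central carbons of their ketenes. The step as drawn: `C[CH:5]=[C:1]=O.O=[C:2]=[CH:6]Cl>>C[C@H:5]1[C:1](=O)[C@H:6](Cl)[C:2]1=O`. As drawn, from left to right, this step is a [2+2] cycloaddition of two ketenes to a cyclobutane-1,3-dione. On the left stand two separate molecules, the methyl ketene with its C5-C1 double bond and the chloro ketene with its C6-C2 double bond. On the right stands one molecule built on a four-membered carbon ring. Two bonds form: C5-C2 joins the methyl-bearing carbon to the central carbon of the chloro ketene, and C1-C6 joins the central carbon of the methyl ketene to the chlorine-bearing carbon. C5-C1 drops to a single bond, and C6-C2 drops to a single bond. C5 and C6 each become a stereocentre, and the product is drawn with a definite configuration at both. Energies, geometries and harmonic frequencies alike come from B3LYP-D3(BJ)/def2-SVP, gas phase; each reaction energy is the difference between the separate, relaxed molecules of the two sides: what the product side has, less what the reactant side has; throughout this class two molecules become one. For this step the calculation gives a reaction energy of -31.8 kcal/mol in electronic energy and of -28.3 kcal/mol with zero-point energy: its correction is +3.5 kcal/mol. Zero-point energy is what vibrations hold even at absolute zero; one molecule made from two has more vibrations than the two had together. Whatever the class, over 22,029 computed steps in which two molecules become one, the largest with 28 non-hydrogen atoms, around a median of +4.5 kcal/mol, four in five of the corrections lie from +3.4 kcal/mol to +5.6 kcal/mol; a step of an unknown class can go by this: add 4.5 kcal/mol to its electronic reaction energy, give or take 1.1 kcal/mol. That count is mostly of cycloadditions, though, and a whole class of any kind can lie outside its margin. Set apart as this class, 52 counted steps show a median correction of +3.4 kcal/mol, with +3.2 kcal/mol to +3.7 kcal/mol for four in five; this step's own correction lies inside that range. To estimate the reaction energy with zero-point energy of a further step of this class, add 3.4 kcal/mol to its electronic reaction energy and allow 0.3 kcal/mol, as far as that range reaches from the median; such a margin covers the correction alone and says nothing of how accurate either reaction energy is. On this step the coarser rule gives -27.3 kcal/mol against -28.3 kcal/mol computed: 1.0 kcal/mol apart, inside the coarser rule's margin of 1.1 kcal/mol. The class's rule on this step: -31.8 kcal/mol plus 3.4 kcal/mol gives -28.4 kcal/mol, 0.1 kcal/mol from the computed -28.3 kcal/mol, inside the class's margin of 0.3 kcal/mol; here the class's rule comes nearer.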